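The reactant `C[C:9]1([CH3:3])C[N:2]1[CH3:7]` is a three-membered ring made of N2, C9 and an unlabelled methylene carbon. C9 carries two methyl groups, one of which is C3. N2 carries a methyl group whose carbon is C7, and H7 is one of the hydrogens on C7. The products are `C[C:9]1=[N+:2]([CH2-:7])C1` and methane, `[CH4:3]`. In the drawn product the small ring is kept, N2 bears a formal positive charge, C7 has become a methylene end with a formal negative charge, and C9 retains one methyl group.

Three bonds change as drawn. C9-C3 breaks, which frees the methyl carbon from the ring. C7-H7 breaks, which takes the hydrogen away from the methyl group on nitrogen. C3-H7 forms, and methane results. In the drawings N2-C9 rises to a double bond. The reacting atoms C9, C3, H7, C7 and N2 form a ring of five atoms at the transition state, so the hydrogen passes across this ring from one carbon to the other.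

The drawings leave several things open. Where on the path does the transition state lie? How high is the barrier? How do the lengths and bond orders of the three bonds stand at points on either side of the top? Does the path have a single stage or several?

Two conventions are needed for the answers. For the energies, barriers are counted from the minimum at the reactant end of the path; unless something else is named they are given in electronic energy, in the gas phase, at B3LYP-D3(BJ)/def2-SVP. For the bonds, by bond order is meant the Wiberg bond order in the IAO basis, by charge the IAO charge.

On the reactant side of the path the thing to look at is the distance between the departing methyl carbon and C9, set beside the position of H7 between its two carbons. The calculation gives a point there: 22% into the stretch of the path in which the bonds change, the electronic energy at B3LYP-D3(BJ)/def2-SVP in the gas phase stands at 61.6 kcal/mol above the minimum at the reactant end of the path; C3-H7 is 1.99 Å long (bond order 0.05), C7-H7 is 1.10 Å long (0.91), C9-C3 is 2.18 Å long (0.78).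

Next comes the question of the top of the profile. According to the calculation, the transition state comes at 58% of the stretch of the path in which the bonds change, and judged by how far the bond changes have come, the transition state is central. The changes of the individual bonds can be located on the same scale. In the calculation, C9-C3 reaches half of its change at 50% of the stretch of the path in which the bonds change. For the two bonds to hydrogen, C3-H7 reaches half of its change at 58% of that stretch, and C7-H7 reaches half of its change at 58% of that stretch. As for the form of the profile, the path has a single stage.

Beyond the top, attention goes to the hydrogen once again, now with respect to C3, and to the gap between the methyl carbon and the ring. The calculation places a point on the product side: 76% into the stretch of the path in which the bonds change, the electronic energy at B3LYP-D3(BJ)/def2-SVP in the gas phase stands at 81.8 kcal/mol above the minimum at the reactant end of the path; C3-H7 is 1.12 Å long (bond order 0.83), C7-H7 is 1.74 Å long (0.14), C9-C3 is 2.49 Å long (0.10).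

The height of the climb remains. For the path itself the calculation gives a barrier of 91.4 kcal/mol in electronic energy above the minimum at the reactant end of the path at B3LYP-D3(BJ)/def2-SVP in the gas phase. A single-point evaluation on the same geometries gives a barrier of 99.3 kcal/mol in electronic energy above the minimum at the reactant end of the path at ωB97M-V/def2-TZVP//B3LYP-D3(BJ)/def2-SVP in the gas phase.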